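I have a methyl-bearing tetrazine and a nitro-bearing alkene in front of me: what does the drawing say about their step, and how firm is its barrier?

Look at what sits on the reacting atoms in the drawing: `C[c:6]1[n:5][n:7][cH:8][n:2][n:3]1.C[C:1]([N+](=O)[O-])=[CH2:4]>>C[C@@:6]12[N:5]=[N:7][C@@H:8]([N:2]=[N:3]1)[C@:1](C)([N+](=O)[O-])[CH2:4]2`. As drawn, from left to right, this step is a Diels-Alder reaction of an azine with an alkene. The azine, `C[c:6]1[n:5][n:7][cH:8][n:2][n:3]1`, is a six-membered ring of four nitrogens and two carbons. Its two carbons lie across the ring from each other: C6 carries a methyl group and C8 carries a hydrogen. Each has two ring nitrogens beside it, N3 and N5 at C6, N2 and N7 at C8. The alkene, `[CH2:4]=[C:1](C)[N+](=O)[O-]`, has its double bond between C1 and C4. C1 carries a methyl group and a nitro group, whose nitrogen has a formal positive charge and one of whose oxygens has a formal negative charge. C4 is a methylene end with two hydrogens.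

Now the bonds. C6-C4 forms, joining the methylene end to the ring carbon with the methyl group. C8-C1 forms, joining C1 to the ring carbon with the hydrogen. C4-C1 drops to a single bond. C6-N3, C6-N5, N2-C8 and N7-C8 each drop to a single bond. N3-N2 and N5-N7 each rise to a double bond.

New in the product is a bicyclic frame: C6 and C8 are its bridgeheads, linked by three bridges of two atoms each. C6 keeps its methyl group and C8 its hydrogen, and C1 now bears its methyl and nitro groups beside two ring carbons.

Barriers from the separated molecules, in electronic energy, in the gas phase, on geometries optimised at B3LYP-D3(BJ)/def2-SVP. From M06-2X/def2-TZVP to ωB97M-V/def2-TZVP this step's barrier goes from 16.5 kcal/mol to 16.7 kcal/mol: by +0.2 kcal/mol. Eight of ten of the 221 steps of its class computed alike show a move between -0.1 kcal/mol and +0.6 kcal/mol, with a median of +0.3 kcal/mol: this step lies inside that span. A small median move, +0.3 kcal/mol: on a next step of this class computed alike allow for 0.4 kcal/mol around the barrier at M06-2X/def2-TZVP with the median added: so near the sum came to the barrier at ωB97M-V/def2-TZVP in eight of ten or more of these steps. Tried on this step: 16.8 kcal/mol expected, 16.7 kcal/mol found at ωB97M-V/def2-TZVP: off by 0.1 kcal/mol, inside the allowance.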